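`C[C:6]([CH:3]=[CH2:8])=[CH2:5].C[N:2]=[O:1]>>C[C:6]1=[CH:3][CH2:8][O:1][N:2](C)[CH2:5]1`

`F[C:6]([CH:3]=[CH2:8])=[CH2:5].C[N:2]=[O:1]>>C[N:2]1[CH2:5][C:6](F)=[CH:3][CH2:8][O:1]1`

The two reactions shown share their class: either one, taken from left to right as drawn, is a hetero-Diels-Alder reaction of a diene with a heterodienophile.

Both reactions share one heterodienophile, `C[N:2]=[O:1]`, whose N2-O1 bond is double, and one diene skeleton, C5-C6-C3-C8, with double bonds at C5-C6 and C3-C8. The left-hand side of the methyl member pairs this heterodienophile with `C[C:6]([CH:3]=[CH2:8])=[CH2:5]`, that of the fluoro member with `F[C:6]([CH:3]=[CH2:8])=[CH2:5]`. On the right-hand side stands one molecule in each case, `C[C:6]1=[CH:3][CH2:8][O:1][N:2](C)[CH2:5]1` for the methyl member and `C[N:2]1[CH2:5][C:6](F)=[CH:3][CH2:8][O:1]1` for the fluoro member: a six-membered ring of C5, C6, C3, C8, O1 and N2. Two bonds form in each, C5-N2 and C8-O1. No pair of atoms loses its bond altogether: C5-C6, C3-C8 and N2-O1 each drop to a single bond, and C6-C3 rises to a double bond. The one changed group is the substituent on C6: a methyl group in the methyl member, a fluorine atom in the fluoro member. On both sides it stands on C6, an atom whose bonds change, next to C5, which takes a new bond, with C8 and O1 further off.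

A reaction energy is, for both members, the difference between the separate, relaxed molecules of the two sides, left-hand side subtracted from right-hand side; the structures of reactants and products were optimised once, at B3LYP-D3(BJ)/def2-SVP, and their harmonic frequencies come from that level too; a difference of 1.0 kcal/mol or less is too close to call; above that, the lower reaction energy is the more negative or less positive one; only the kind of energy changes; level and medium stay B3LYP-D3(BJ)/def2-SVP and the gas phase; the zero-point-corrected energy of a molecule is its electronic energy together with what its harmonic vibrations hold at absolute zero. The reaction energies in electronic energy are -37.2 kcal/mol (the methyl member) and -35.1 kcal/mol (the fluoro member); the methyl member's reaction energy is the lower of the two, by 2.1 kcal/mol. The methyl member's reaction energy in the zero-point-corrected energy amounts to -31.7 kcal/mol, the fluoro member's to -29.4 kcal/mol: a difference of 2.3 kcal/mol, and the methyl member lies lower. Run the fluoro member's reaction forwards and the methyl member's backwards, on paper: the energy of that exchange is the fluoro member's reaction energy less the methyl member's. From electronic energy to the zero-point-corrected energy, +5.5 kcal/mol is the shift of the methyl member's reaction energy and +5.7 kcal/mol that of the fluoro member's; with its sign, the difference is +2.1 kcal/mol before and +2.3 kcal/mol after the change, 0.2 kcal/mol apart. From 470 reactions of this class 479 pairs were formed and counted: one reaction energy shifts by 5.2 kcal/mol and a pair's difference by 0.2 kcal/mol (median sizes); in eight pairs out of ten the difference changes by 0.4 kcal/mol at most; of 337 pairs with a lower member in electronic energy, that member is still the lower in the zero-point-corrected energy in 329, the other one in none, and the call is too close in 8; this pair was itself counted. For a pair of the class that was not counted, the difference in electronic energy is kept as the estimate in the zero-point-corrected energy, with 0.4 kcal/mol either way covering eight cases out of ten; in 329 of the 337 ranked pairs the lower member stays the same; the 0.2 kcal/mol of a difference compares with 5.2 kcal/mol for a reaction energy on its own: at least double; whether the harmonic treatment is right in itself, these counts do not say. The rule, applied to this pair, misses by 0.2 kcal/mol, within the 0.4 kcal/mol allowed; and the methyl member keeps the lower reaction energy from electronic energy to the zero-point-corrected energy.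

How often such an estimate holds was counted on some computed cases of the class; for further cases it may hold less often.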